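Let us put the reaction on the board: `C1C[C:5](=[CH2:7])[C:3]1=[CH2:1].CC[C:2](C)=[S:6]>>CC[C@@:2]1(C)[CH2:1][C:3]2=[C:5](CC2)[CH2:7][S:6]1`.

Two bonds have to form, C1-C2 and C7-S6. Nothing else is cut outright, yet the drawing demands a reshuffle: C1-C3 drops to a single bond, C5-C7 drops to a single bond, C2-S6 drops to a single bond, and C3-C5 rises to a double bond. As drawn, from left to right, this step is a hetero-Diels-Alder reaction of a diene with a thiocarbonyl compound. Partner A is `[CH2:1]=[C:3]1CC[C:5]1=[CH2:7]`, which bears C1, C3, C5 and C7, and partner B is `CC[C:2](C)=[S:6]`, which bears C2 and S6.

Now we look at what sits around the reacting atoms. C1 and C7 are methylene ends. C3 and C5 belong to the four-membered ring of partner A, and that ring survives into the product. C2 carries a methyl group and an ethyl group, and S6 carries no substituent. The product has a six-membered ring containing the sulfur, fused to the four-membered ring.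

That leaves us with several open questions. Does the path have one stage or two? Which partner gives electrons? What does it cost to bend each partner into shape? And how high is the climb?

Let us go to the saddle point, which has a single imaginary frequency of 382i cm-1. The reacting atoms form a ring of six atoms there, in the endo arrangement. The forming bonds stand at 2.23 Å for C1-C2 and 2.53 Å for C7-S6 at the transition state. In the product we find a C1-C2 distance of 1.55 Å at the product end of the path and a C7-S6 distance of 1.84 Å.

By bond order is meant the Wiberg bond order in the IAO basis, by charge the IAO charge, at B3LYP-D3(BJ)/def2-SVP. How far along are the two new bonds? The bond order of C1-C2 at the transition state, 0.37, and that of C7-S6, 0.33, are about the same, and the two forming bonds have made 35% of their change in bond order on average at the transition state. The saddle point also carries a synchronicity of 0.94 at the transition state. In the calculation, the transition state is early, and the path runs in one stage.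

Now for the direction of electron flow. We see that partner A has given up 0.15 e of charge at the transition state, and partner B has taken up 0.15 e of charge at the transition state. Turning to the frontier orbitals of the separate partners, the gap from the HOMO of partner A to the LUMO of partner B at B3LYP-D3(BJ)/def2-SVP, 4.4 eV, is smaller than the gap from the HOMO of partner B to the LUMO of partner A at B3LYP-D3(BJ)/def2-SVP, 4.7 eV.

We can move on to the energies. For these, here the level is ωB97M-V/def2-TZVP//B3LYP-D3(BJ)/def2-SVP in the gas phase, energies are told in free energy (low modes after Grimme, 1 M) and a barrier is measured from the separated molecules, save where something else is named.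

What does the bending cost each partner? Here the electronic distortion energy of partner A at B3LYP-D3(BJ)/def2-SVP in the gas phase, 13.9 kcal/mol, is larger than that of partner B, 10.1 kcal/mol. Against that cost, the calculation finds an electronic interaction energy of -17.8 kcal/mol between the two distorted partners at the transition state at B3LYP-D3(BJ)/def2-SVP in the gas phase.

How high is the climb, then? Partner A and partner B face a 26.6 kcal/mol barrier in free energy (low modes after Grimme, 1 M) above the separated molecules at ωB97M-V/def2-TZVP//B3LYP-D3(BJ)/def2-SVP in the gas phase.

And where does the step end? The two sides are separated by a -23.3 kcal/mol reaction energy in free energy (low modes after Grimme, 1 M) between the separate, relaxed molecules of the two sides at ωB97M-V/def2-TZVP//B3LYP-D3(BJ)/def2-SVP in the gas phase.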